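Let us look at the ring on the board. `N#CC[C:4]1=[CH:6][CH2:2][O:5][C:7](=O)[CH2:3]1` is a six-membered ring that holds one oxygen, O5, and beside it the carbonyl carbon C7 of an ester group. On its other side C7 is joined to the methylene carbon C3, and O5 is joined to the methylene carbon C2. The ring double bond runs between C4 and C6, and C4 carries the cyanomethyl group, so this substituent stands directly on a reacting atom.

The step we are writing down is `N#CC[C:4]1=[CH:6][CH2:2][O:5][C:7](=O)[CH2:3]1>>N#CC[C:4]([CH:6]=[CH2:2])=[CH2:3].O=[C:7]=[O:5]`. C3-C7 and C2-O5 break, and the ring gives two molecules: the diene `[CH2:2]=[CH:6][C:4](=[CH2:3])CC#N` and carbon dioxide, `O=[C:7]=[O:5]`. In the same step C3-C4 rises to a double bond, C6-C2 rises to a double bond, C4-C6 drops to a single bond, and O5-C7 gains double-bond character.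

The saddle point and the minima on both sides were optimised at B3LYP-D3(BJ)/def2-SVP, and each of the other levels is a single point on those structures. How high is the barrier of this step? How far does that number differ from one level to the next? The level is B3LYP-D3(BJ)/def2-SVP in the gas phase and the energies are given in electronic energy, unless something else is named; a barrier is counted from the reactant at its lowest located minimum.

We start with a change of basis set alone: going from B3LYP-D3(BJ)/def2-SVP to B3LYP-D3(BJ)/def2-TZVP//B3LYP-D3(BJ)/def2-SVP, in electronic energy in the gas phase, lowers the barrier, counted from the reactant at its lowest located minimum, by 3.0 kcal/mol. Then we turn to the other name on the board: going from B3LYP-D3(BJ)/def2-SVP to M06-2X/def2-TZVP//B3LYP-D3(BJ)/def2-SVP, in electronic energy in the gas phase, raises the barrier, counted from the reactant at its lowest located minimum, by 6.8 kcal/mol.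

With those shifts written up, we put the barriers beside them, in the same order of levels: the barrier in electronic energy above the reactant at its lowest located minimum in the gas phase, always with the saddle point and the minima on both sides as optimised at B3LYP-D3(BJ)/def2-SVP, comes to 40.5 kcal/mol at B3LYP-D3(BJ)/def2-SVP, 37.5 kcal/mol at B3LYP-D3(BJ)/def2-TZVP and 47.4 kcal/mol at M06-2X/def2-TZVP.

Now the two ends of the step, the ring on one side and the separated diene and carbon dioxide on the other. How do they stand to each other? We begin with a 2.0 kcal/mol reaction energy in electronic energy between the separate, relaxed molecules of the two sides at B3LYP-D3(BJ)/def2-SVP in the gas phase. Next on the board comes a -4.2 kcal/mol reaction energy in electronic energy between the separate, relaxed molecules of the two sides at B3LYP-D3(BJ)/def2-TZVP//B3LYP-D3(BJ)/def2-SVP in the gas phase. The third entry is a 1.2 kcal/mol reaction energy in electronic energy between the separate, relaxed molecules of the two sides at M06-2X/def2-TZVP//B3LYP-D3(BJ)/def2-SVP in the gas phase.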